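Which bonds have to be made and broken in `[CH2:8]=[O+:9][O-:7].CC(=O)/[CH:1]=[CH:6]/Cl>>CC(=O)[C@H:1]1[O:7][O:9][CH2:8][C@@H:6]1Cl`, and what are the molecules on its two sides?

As drawn, from left to right, this step is a 1,3-dipolar cycloaddition of a carbonyl oxide to an alkene.

C8-C6 and O7-C1 are the two bonds to be made. No atom leaves its partner: C8-O9 drops to a single bond, and C6-C1 drops to a single bond. On the left stands the carbonyl oxide `[CH2:8]=[O+:9][O-:7]`. Its C8 is a methylene end with two hydrogens, doubly bonded to O9, which carries the formal positive charge, and O7 is the terminal oxygen with the formal negative charge. The partner is the alkene `CC(=O)/[CH:1]=[CH:6]/Cl`, in which C1 bears the acetyl group and one hydrogen, and C6 bears the chlorine and one hydrogen. On the right stands one molecule, `CC(=O)[C@H:1]1[O:7][O:9][CH2:8][C@@H:6]1Cl`, a five-membered ring of C1, O7, O9, C8 and C6 that carries no formal charges. C1 and C6 are its two stereocentres as drawn.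

The energies are electronic, in the gas phase; each reaction energy is taken between the separate, relaxed molecules of the two sides; both levels are run on one set of geometries, from B3LYP-D3(BJ)/def2-SVP.

This step's reaction energy is -60.1 kcal/mol at B3LYP/def2-SVP and -65.4 kcal/mol at B3LYP-D3(BJ)/def2-SVP; the shift is -5.3 kcal/mol.

For this class (241 counted steps), the median shift is -5.2 kcal/mol, with eight of ten between -6.5 kcal/mol and -4.5 kcal/mol; among those counted, this step lies inside that span.

For a further step in this class, take 5.2 kcal/mol off its reaction energy at B3LYP/def2-SVP to estimate the one at B3LYP-D3(BJ)/def2-SVP, give or take 1.3 kcal/mol, that span's farthest reach from its median; that margin is on the change of level alone.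

On this step: -60.1 kcal/mol less 5.2 kcal/mol gives -65.3 kcal/mol; the calculation at B3LYP-D3(BJ)/def2-SVP has -65.4 kcal/mol; 0.1 kcal/mol apart, inside the margin.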